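`CCC(=O)[C@@H:2]([CH:5]=[CH2:7])[O:1][C:9]#[N:8]`

C2 carries one hydrogen, the cyanate oxygen O1, the vinyl carbon C5 and the carbonyl carbon of a propanoyl group, and as drawn it is a stereocentre. O1 links C2 to C9, and C9 is triple-bonded to N8, so the cyanate group ends in a nitrogen with nothing else on it. C5 carries one hydrogen and is double-bonded to C7, a terminal methylene carbon. The ketone carbonyl stands directly on C2, and the ethyl part of the propanoyl group lies beyond it; these atoms carry no labels and none of their bonds changes in this step. The whole reactant is `C=C[C@@H](OC#N)C(=O)CC`, an open chain, and with the reacting atoms numbered it is `CCC(=O)[C@@H:2]([CH:5]=[CH2:7])[O:1][C:9]#[N:8]`.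

Walking from C2 through O1, C9, N8, C7 and C5 back to C2 gives six atoms, and these make up the ring of the transition state, which has the ketone carbonyl s-cis to the developing C2-C5 double bond. In the one step, N8-C7 forms and O1-C2 breaks. Around the ring, C9-O1 rises to a double bond, C2-C5 rises to a double bond, C5-C7 drops to a single bond, and N8-C9 goes from triple to double.

The product is `CCC(=O)/C=C\CN=C=O`, labelled `CCC(=O)/[CH:2]=[CH:5]\[CH2:7][N:8]=[C:9]=[O:1]`, again an open chain. C7 is now a methylene carbon carrying the isocyanate group, with N8 bonded to C7 and O1 as the terminal oxygen on C9. The propanoyl group stays on C2, which keeps its hydrogen and is no longer a stereocentre. C5 keeps its hydrogen and now carries the methylene carbon C7. The ketone carbonyl therefore stands directly on the new double bond, drawn (Z), with the propanoyl group and C7 on the same side.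

48 reactions that we have computed ourselves make up a card of this reaction's class: each, as drawn, a [3,3]-sigmatropic rearrangement of an allylic cyanate or thiocyanate to an isocyanate or isothiocyanate, each with a path that joins its two ends; all of them are computed here along the path that forms the new stereogenic double bond in the (Z) form, and start from an allyl cyanate or allyl thiocyanate. A barrier counts from the minimum at the reactant end of the path; all energies are electronic, at ωB97M-V/def2-TZVP//B3LYP-D3(BJ)/def2-SVP in the gas phase. Eight of ten barriers of the card lie between 14.2 kcal/mol and 19.8 kcal/mol; the median is 17.6 kcal/mol. With each member left out in turn, the median of the others misses its barrier by 2.0 kcal/mol on the mean and comes within two kcal/mol for 67% of them. The card's estimate for this reaction, made without it, comes to 17.6 kcal/mol. The calculation gives a barrier of 18.0 kcal/mol. Among the card's barriers this one lies inside the span that holds eight of ten. The estimate missed by 0.4 kcal/mol, too low; that is smaller than the card's mean error of 2.0 kcal/mol. At the saddle point, for N8-C7 the card's middle eight tenths run from 2.40 Å to 2.65 Å, the card's estimate is 2.56 Å, the calculated length 2.56 Å; for O1-C2 the card's middle eight tenths run from 1.97 Å to 2.13 Å, the card's estimate is 2.05 Å, the calculated length 1.97 Å. Judged by how far the bond changes have come, the transition state is early.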